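Look at what is drawn before anything else. You have `[N-:8]=[N+:1]=[O:2]`, a chain of three atoms with N8 at one end, N1 in the middle and O2 at the other end. You also have `COC(C[C:5]#[CH:6])OC`, with a triple bond between C5 and C6. What sits on those two carbons? C6 carries one hydrogen. C5 carries a methylene group, and that methylene leads to a carbon with two methoxy groups and one hydrogen.

The two ends of the chain can reach the two alkyne carbons in two ways. Which bonds does each way make? On the substituted carbon at nitrogen path, written `[N-:8]=[N+:1]=[O:2].COC(C[C:5]#[CH:6])OC>>COC(C[c:5]1[n:8][n:1][o:2][cH:6]1)OC`, O2-C6 forms and N8-C5 forms, and the product is `COC(Cc1conn1)OC`. On the substituted carbon at oxygen path, written `[N-:8]=[N+:1]=[O:2].COC(C[C:5]#[CH:6])OC>>COC(C[c:5]1[o:2][n:1][n:8][cH:6]1)OC`, O2-C5 forms and N8-C6 forms, and the product is `COC(C[c:5]1[cH:6][n:8][n:1][o:2]1)OC`. Each path makes two new bonds and closes a ring of five atoms. In both products N1 stands between O2 and N8, and C5 stays bonded to C6. The substituent ends up next to nitrogen on one path and next to oxygen on the other.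

What would you expect from the structures alone? The forecaster reasoned that N8 would be the nucleophilic end and O2 the electrophilic end, which is probably mistaken, as in nitrous oxide the oxygen is usually the nucleophilic end and the terminal nitrogen the electrophilic one. It reasoned that the bond from the end it took as nucleophilic would form first and would be the advanced bond at the transition state. The forecaster argued that this advanced bond should go to the open terminal carbon C6. It thought that the chain on C5 would be tolerated beside the long bond to oxygen. The forecaster reasoned that the chain would leave C5 slightly positive and, mistakenly, that an electrophilic oxygen would suit that carbon, when in fact a positive carbon suits a nucleophilic partner. The forecaster judged that pairing N8 with C5 would put the advanced bond on the substituted carbon. The forecaster expected that the substituted carbon at oxygen path would have the lower barrier.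

What follows is electronic energy at ωB97M-V/def2-TZVP on geometries from B3LYP-D3(BJ)/def2-SVP in the gas phase, with each barrier counted from the separated molecules, wherever nothing else is named. On the barriers, the blind forecast that the substituted carbon at oxygen path would have the lower barrier does not hold: the barrier in electronic energy above the separated molecules at ωB97M-V/def2-TZVP//B3LYP-D3(BJ)/def2-SVP in the gas phase on the substituted carbon at nitrogen path, 28.4 kcal/mol, and that on the substituted carbon at oxygen path, 27.9 kcal/mol, are about the same.

Now go to the saddle points themselves. By bond order is meant the Wiberg bond order in the IAO basis, by charge the IAO charge, at B3LYP-D3(BJ)/def2-SVP. At each transition state the reacting atoms form a ring of five atoms. How long are the new bonds there? One saddle point has lengths of 2.12 Å for O2-C6 and 2.05 Å for N8-C5 at the transition state of the substituted carbon at nitrogen path. Its rival has lengths of 2.18 Å for O2-C5 and 2.01 Å for N8-C6 at the transition state of the substituted carbon at oxygen path. And where on the path do these structures stand? The transition state is early in both paths.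

What charges do the reacting atoms carry at these structures? Start with the nitrogen end: the charge on N8 at the transition state of the substituted carbon at nitrogen path, -0.16 e, and that at the transition state of the substituted carbon at oxygen path, -0.15 e, are about the same. Now the oxygen end, which has a charge of -0.27 e on O2 at the transition state of the substituted carbon at nitrogen path, beside a charge of -0.29 e on O2 at the transition state of the substituted carbon at oxygen path. For the alkyne carbons, you read a charge of -0.17 e on C6 at the transition state of the substituted carbon at nitrogen path and a charge of -0.01 e on C5. The rival structure has a charge of 0.04 e on C5 at the transition state of the substituted carbon at oxygen path and a charge of -0.21 e on C6.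

How do the two barriers stand when you set them next to each other? The barrier in electronic energy above the separated molecules at ωB97M-V/def2-TZVP//B3LYP-D3(BJ)/def2-SVP in the gas phase of the substituted carbon at oxygen path and that of the substituted carbon at nitrogen path lie 0.5 kcal/mol apart, which counts as about the same. The substituted carbon at oxygen path and the substituted carbon at nitrogen path lie too close to name a winner. What about the products? The reaction energy in electronic energy between the separate, relaxed molecules of the two sides at ωB97M-V/def2-TZVP//B3LYP-D3(BJ)/def2-SVP in the gas phase on the substituted carbon at nitrogen path, -46.5 kcal/mol, and that on the substituted carbon at oxygen path, -47.3 kcal/mol, are about the same. One last look at the barriers: the barrier in electronic energy above the separated molecules at B3LYP-D3(BJ)/def2-SVP in the gas phase on the substituted carbon at nitrogen path, 23.2 kcal/mol, and that on the substituted carbon at oxygen path, 22.4 kcal/mol, are about the same.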